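`CC(C)(C)[C:4]([S:2][CH2:7][CH:6]=[CH2:5])=[CH2:8]`

I start with what is drawn. Each reactant has an allyl chain on sulfur: S2 is bonded to C7, C7 to C6, and C6 carries a double bond to C5. S2 is also bonded to C4, and C4 has a double bond to C8. The tert-butyl member is `C=CCSC(=C)C(C)(C)C`. The dimethylcarbamoyl member is `C=CCSC(=C)C(=O)N(C)C`. The labelled step for the tert-butyl member is `CC(C)(C)[C:4]([S:2][CH2:7][CH:6]=[CH2:5])=[CH2:8]>>CC(C)(C)[C:4](=[S:2])[CH2:8][CH2:5][CH:6]=[CH2:7]`. For the dimethylcarbamoyl member it is `CN(C)C(=O)[C:4]([S:2][CH2:7][CH:6]=[CH2:5])=[CH2:8]>>CN(C)C(=O)[C:4](=[S:2])[CH2:8][CH2:5][CH:6]=[CH2:7]`.

I read off the bonds. C8-C5 forms. S2-C7 breaks. C4-S2 rises to a double bond, and C8-C4 drops to a single bond. C7-C6 rises to a double bond, and C6-C5 drops to a single bond. The reacting atoms are S2, C4, C8, C5, C6 and C7, a ring of six. The varied group hangs on C4. That puts it on a reacting atom. C4 keeps both of its neighbours in the ring, and it is bonded to C8 and S2, one end each of the forming and the breaking bond.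

What would the group do? The forecaster expected the tert-butyl group to be a neutral spectator. The dimethylcarbamoyl group was expected to conjugate with the C8-C4 double bond and give the reactant some stabilisation. The forecaster reasoned that the amide carbonyl would also stabilise the transition state, next to the thiocarbonyl developing at C4. The forecaster judged that this second effect would outweigh the first. The forecaster concluded that the dimethylcarbamoyl member would have the lower barrier, and it guessed a size for the gap.

Barriers are counted from the reactant at its lowest located minimum; unless something else is named they are given in electronic energy, in the gas phase, at ωB97M-V/def2-TZVP//B3LYP-D3(BJ)/def2-SVP. The blind forecast that the dimethylcarbamoyl member would have the lower barrier holds: the barrier in electronic energy above the reactant at its lowest located minimum at ωB97M-V/def2-TZVP//B3LYP-D3(BJ)/def2-SVP in the gas phase for the tert-butyl member, 25.9 kcal/mol, is higher than that for the dimethylcarbamoyl member, 22.9 kcal/mol. As to the size of the gap, the blind forecast of 2.0 kcal/mol for the gap by which the dimethylcarbamoyl member would lie below the other, both barriers taken in electronic energy above the reactant at its lowest located minimum at ωB97M-V/def2-TZVP//B3LYP-D3(BJ)/def2-SVP in the gas phase, came out 1.0 kcal/mol too small, which counts as a hit. I note the effect of the group on C4: the barrier in electronic energy above the reactant at its lowest located minimum at ωB97M-V/def2-TZVP//B3LYP-D3(BJ)/def2-SVP in the gas phase of the dimethylcarbamoyl member lies 3.0 kcal/mol below that of the tert-butyl member.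

Now I look at each transition state, bond by bond. C8 is bonded to C4, the atom with the varied group. I take the forming bond C8-C5 now. C8-C5 at the transition state of the dimethylcarbamoyl member, 2.11 Å, is shorter than that bond at the transition state of the tert-butyl member, 2.15 Å. S2 is the other neighbour of C4 in the ring. The breaking bond S2-C7 comes next. S2-C7 at the transition state of the tert-butyl member, 2.37 Å, is longer than that bond at the transition state of the dimethylcarbamoyl member, 2.33 Å.

Lengths are one measure. I also want to know how far the bonds have come in each member, and how evenly. By bond order is meant the Wiberg bond order in the IAO basis, at B3LYP-D3(BJ)/def2-SVP. The two members are about the same in the mean share of their change in bond order that the two forming and breaking bonds have made and the synchronicity, all at the transition state.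

Where does each saddle point stand on the path? The transition state is central in both members.

Then the end of the step. I look at the two products, `C=CCCC(=S)C(C)(C)C` and `C=CCCC(=S)C(=O)N(C)C`. The reaction energy in electronic energy between the separate, relaxed molecules of the two sides at ωB97M-V/def2-TZVP//B3LYP-D3(BJ)/def2-SVP in the gas phase for the tert-butyl member, -4.3 kcal/mol, is lower than that for the dimethylcarbamoyl member, -2.9 kcal/mol.

I finish with the two barriers taken from the geometry's own functional. The barrier in electronic energy above the reactant at its lowest located minimum at B3LYP-D3(BJ)/def2-SVP in the gas phase for the tert-butyl member, 18.9 kcal/mol, is higher than that for the dimethylcarbamoyl member, 15.9 kcal/mol.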